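I read the groups off the drawing: `O=C(O)[CH:1]O[C@@H]1CCCC(=C1)C(O)=O.O=S(c1ccccc1)([CH:3]=[CH2:2])=O>>O=S(=O)(c1ccccc1)[CH:3][CH2:2][C@H:1](C(=O)O)O[C@@H]1CCCC(=C1)C(O)=O`. C1 carries an ether oxygen and a carboxylic acid group, and it is the radical centre. C2 is the bare methylene end of the phenyl vinyl sulfone. C3 carries the sulfonyl group with its phenyl ring. One bond has to form: C1-C2 forms. C2-C3 falls to a single bond. In the product the unpaired electron sits on C3.

The step is an attack of a carbon radical on an alkene with an acceptor group.

Now the reasoning from the structures alone. Working blind, the forecaster reasoned that the oxygen and the carboxyl group would stabilise the radical at C1. It reasoned that this stabilisation would raise the barrier. The forecaster argued that polar charge transfer between a partly nucleophilic radical and an electron-poor alkene should help. It judged that soft contacts between the partners would tighten at the transition state and cost some free energy. The forecaster thought that a stabilised radical would push the transition state slightly later than a very reactive radical.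

I go to the transition state now. The structure there has C1-C2 at 2.12 Å at the saddle point and a C2-C3 distance of 1.37 Å at the saddle point. The guess of 2.25 Å for C1-C2 ended up 0.13 Å too long. I set the outer pictures beside it, and they have a C2-C3 length of 1.32 Å at the start of the path, then a C2-C3 distance of 1.48 Å at the product end of the path and a C1-C2 distance of 1.57 Å at the product end of the path.

Next question: how high is the climb? The zero is the complex of the two partners, in gas-phase free energy (1 atm, 298 K, low modes treated after Grimme). The source of the geometries and energies is OrbMol v2, which is a neural network potential. For this step I get a barrier of 13.3 kcal/mol. The blind guess of 11.0 kcal/mol for the barrier lay 2.3 kcal/mol too low. Just one starting conformer and arrangement of the partners was followed.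

Where does the step stop? It comes out with a -2.0 kcal/mol reaction energy, between the minima at either end. The potential approximates ωB97M-V/def2-TZVPD.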